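The question is how high the barrier of this step is, and how that number moves with the starting point of the count, the level and the medium.

In `FC(F)(F)/[CH:5]=[CH:6]/[CH:3]=[CH2:2]` the trifluoromethyl group sits on C5, at one end of the diene, and C2 is a bare methylene end. In `Brc1ccc(C[CH:8]=[O:7])cc1` the carbonyl carbon C8, next to O7, carries a hydrogen and a benzyl group with bromine at the para position. The reaction as drawn is `FC(F)(F)/[CH:5]=[CH:6]/[CH:3]=[CH2:2].Brc1ccc(C[CH:8]=[O:7])cc1>>FC(F)(F)[C@H:5]1[CH:6]=[CH:3][CH2:2][O:7][C@H:8]1Cc1ccc(Br)cc1`. C5-C8 and C2-O7 form, C6-C3 rises to a double bond, and C5-C6, C3-C2 and C8-O7 each drop to a single bond. The step drawn here, read from left to right, is a hetero-Diels-Alder reaction of a diene with a heterodienophile.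

The forecaster reasoned that a simple aldehyde was a poor dienophile without a Lewis acid. It reasoned that the trifluoromethyl group would draw electron density from the diene and weaken the interaction with the carbonyl. The forecaster expected both partners to push the barrier up. For the reaction energy, the forecaster reasoned that trading a carbon-carbon and a carbon-oxygen pi bond for two sigma bonds would make the step exothermic. A strong carbonyl pi bond should temper that gain.

Energies are given in electronic energy at ωB97M-V/def2-TZVP//B3LYP-D3(BJ)/def2-SVP in the gas phase and a barrier is counted from the separated molecules, unless something else is named. The calculation finds a barrier of 22.2 kcal/mol in electronic energy above the separated molecules at ωB97M-V/def2-TZVP//B3LYP-D3(BJ)/def2-SVP in the gas phase. The blind forecast of 32.0 kcal/mol for the barrier in electronic energy above the separated molecules at ωB97M-V/def2-TZVP//B3LYP-D3(BJ)/def2-SVP in the gas phase turned out 9.8 kcal/mol too high.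

The count can also start from the minimum in which the partners already lie together. The same saddle point then carries a barrier of 29.1 kcal/mol in electronic energy above the complex of the two partners at ωB97M-V/def2-TZVP//B3LYP-D3(BJ)/def2-SVP in the gas phase. Counted from the complex of the two partners the barrier in electronic energy at B3LYP-D3(BJ)/def2-SVP in the gas phase is 10.0 kcal/mol higher than counted from the separated molecules. Keep basis-set superposition in mind: with a double-zeta basis, partners that sit close use each other's basis functions, so the complex and the saddle point both come out a few kcal/mol too low relative to the separated molecules.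

Next comes the level of theory, with the geometries held fixed. On the geometries optimised at B3LYP-D3(BJ)/def2-SVP, the saddle point's and those of the minima on both sides, the barrier in electronic energy above the separated molecules in the gas phase comes to 14.8 kcal/mol at B3LYP-D3(BJ)/def2-SVP, 27.0 kcal/mol at B3LYP/6-31G(d), 13.9 kcal/mol at B3LYP-D3(BJ)/6-31G(d), 22.4 kcal/mol at M06-2X/def2-TZVP and 22.2 kcal/mol at ωB97M-V/def2-TZVP. Against the first of these values, in electronic energy in the gas phase, the change from B3LYP-D3(BJ)/def2-SVP to B3LYP/6-31G(d)//B3LYP-D3(BJ)/def2-SVP raises the barrier, counted from the separated molecules, by 12.2 kcal/mol. Likewise, in electronic energy in the gas phase, the change from B3LYP-D3(BJ)/def2-SVP to B3LYP-D3(BJ)/6-31G(d)//B3LYP-D3(BJ)/def2-SVP moves the barrier, counted from the separated molecules, by 0.9 kcal/mol: the two values count as about the same. In the same comparison, in electronic energy in the gas phase, the change from B3LYP-D3(BJ)/def2-SVP to M06-2X/def2-TZVP//B3LYP-D3(BJ)/def2-SVP raises the barrier, counted from the separated molecules, by 7.6 kcal/mol.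

The medium comes last. The barrier, counted from the separated molecules, rises by 3.6 kcal/mol on the way from the gas phase into a conductor-like polarizable continuum model of acetonitrile, at B3LYP-D3(BJ)/def2-SVP, in electronic energy, and the barrier, counted from the separated molecules, rises by 3.4 kcal/mol on the way from the gas phase into the SMD (solvation model based on density) continuum model of acetonitrile, at B3LYP-D3(BJ)/def2-SVP, in electronic energy. Likewise, the barrier, counted from the separated molecules, rises by 1.9 kcal/mol on the way from the gas phase into a conductor-like polarizable continuum model of toluene, at B3LYP-D3(BJ)/def2-SVP, in electronic energy, and the barrier, counted from the separated molecules, rises by 2.3 kcal/mol on the way from the gas phase into the SMD (solvation model based on density) continuum model of toluene, at B3LYP-D3(BJ)/def2-SVP, in electronic energy.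

The step leads on to the ring. The path ends with a reaction energy of -16.9 kcal/mol in electronic energy between the minima at the two ends of the path at ωB97M-V/def2-TZVP//B3LYP-D3(BJ)/def2-SVP in the gas phase. The same two ends give a reaction energy of -15.0 kcal/mol in electronic energy between the minima at the two ends of the path at B3LYP-D3(BJ)/def2-SVP in the gas phase. The separate molecules show a reaction energy of -27.0 kcal/mol in electronic energy between the separate, relaxed molecules of the two sides at ωB97M-V/def2-TZVP//B3LYP-D3(BJ)/def2-SVP in the gas phase. The blind forecast of -14.0 kcal/mol for the reaction energy in electronic energy between the separate, relaxed molecules of the two sides at ωB97M-V/def2-TZVP//B3LYP-D3(BJ)/def2-SVP in the gas phase turned out 13.0 kcal/mol too high.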